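In `CC(=O)[C:2]#[N+:3][S-:9].CN(C)C(=O)[C:4]#[N:1]>>CC(=O)[c:2]1[n:3][s:9][c:4](C(=O)N(C)C)[n:1]1` an acetyl group sits on C2 and a dimethylamide group on C4. C2 is bonded to N3 and N3 to S9, with the formal positive charge on N3 and the formal negative charge on S9. C4 carries N1 as the nitrile nitrogen. Two bonds form, C2-N1 and S9-C4, so each end of the three-atom unit meets one end of the nitrile. The product as drawn carries a five-membered ring, with the acetyl group and the dimethylamide group as its two substituents.

The step drawn here, read from left to right, is a 1,3-dipolar cycloaddition of a nitrile sulfide to a nitrile.

How high is the barrier of this step, and in which kind of energy is it quoted? From which starting point is it counted? One saddle point answers to several numbers, each correct for its own convention.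

Unless something else is named, an energy here is an electronic energy at ωB97M-V/def2-TZVP on geometries from B3LYP-D3(BJ)/def2-SVP in the gas phase, and a barrier is counted from the separated molecules. The calculation gives this saddle point a barrier in electronic energy above the separated molecules at ωB97M-V/def2-TZVP//B3LYP-D3(BJ)/def2-SVP in the gas phase that comes to 4.5 kcal/mol. With zero-point energy included, the same saddle point has a barrier in electronic energy with zero-point energy above the separated molecules at ωB97M-V/def2-TZVP//B3LYP-D3(BJ)/def2-SVP in the gas phase that comes to 5.4 kcal/mol. In enthalpy the figure is a barrier in enthalpy above the separated molecules at ωB97M-V/def2-TZVP//B3LYP-D3(BJ)/def2-SVP in the gas phase that comes to 5.0 kcal/mol. The free energy of activation is the difference in Gibbs free energy between the transition state and the chosen starting point at a stated temperature and standard state. The free-energy count opens with the harmonic treatment, which gives a barrier in free energy (harmonic, 1 atm) above the separated molecules at ωB97M-V/def2-TZVP//B3LYP-D3(BJ)/def2-SVP in the gas phase that comes to 18.0 kcal/mol. Next comes the treatment of the low modes, with a barrier in free energy (low modes after Grimme, 1 atm) above the separated molecules at ωB97M-V/def2-TZVP//B3LYP-D3(BJ)/def2-SVP in the gas phase that comes to 19.1 kcal/mol. The standard state is the remaining choice on the free-energy side. For the harmonic treatment it brings a barrier in free energy (harmonic, 1 M) above the separated molecules at ωB97M-V/def2-TZVP//B3LYP-D3(BJ)/def2-SVP in the gas phase that comes to 16.1 kcal/mol. For the low modes after Grimme it brings a barrier in free energy (low modes after Grimme, 1 M) above the separated molecules at ωB97M-V/def2-TZVP//B3LYP-D3(BJ)/def2-SVP in the gas phase that comes to 17.2 kcal/mol.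

From where is the barrier counted? Every number so far starts from the separated molecules. A second zero brings a barrier in electronic energy above the complex of the two partners at ωB97M-V/def2-TZVP//B3LYP-D3(BJ)/def2-SVP in the gas phase that comes to 12.9 kcal/mol. In free energy with the low modes after Grimme, the same zero brings a barrier in free energy (low modes after Grimme, 1 atm) above the complex of the two partners at ωB97M-V/def2-TZVP//B3LYP-D3(BJ)/def2-SVP in the gas phase that comes to 14.4 kcal/mol. How far apart do the two zeros lie? Counted from the complex of the two partners the barrier in electronic energy at B3LYP-D3(BJ)/def2-SVP in the gas phase is 10.0 kcal/mol higher than counted from the separated molecules. One caution: in a basis of this size each partner borrows the other's basis functions once the two are close, which lowers the complex and the transition state by a few kcal/mol against the separated molecules (basis-set superposition).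

Where does the step lead? The step has a reaction energy of -53.6 kcal/mol in electronic energy between the minima at the two ends of the path at ωB97M-V/def2-TZVP//B3LYP-D3(BJ)/def2-SVP in the gas phase. The path also has a reaction energy of -45.6 kcal/mol in electronic energy between the minima at the two ends of the path at B3LYP-D3(BJ)/def2-SVP in the gas phase.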